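`[Au+:2]<-1(<-[C:1](C)#[C:3]1c1c([NH2:5])ccc(c1)-c1cn([C@H]2[C@@H]([C@H]([C@H]([C@H](O2)CO)O)O)O)nn1)<-[P:4](C)(C(C)(C)C)C(C)(C)C`

The organic partner is an aniline with a propynyl group on the ring carbon beside the amine, and gold Au2 holds its triple bond C1-C3 side-on. The step closes it to an indolium with gold on C3:

`[Au+:2]<-1(<-[C:1](C)#[C:3]1c1c([NH2:5])ccc(c1)-c1cn([C@H]2[C@@H]([C@H]([C@H]([C@H](O2)CO)O)O)O)nn1)<-[P:4](C)(C(C)(C)C)C(C)(C)C>>[Au:2]([C:3]1c2cc(-c3nnn([C@@H]4O[C@@H]([C@@H]([C@H](O)[C@H]4O)O)CO)c3)ccc2[NH2+:5][C:1]=1C)<-[P:4](C(C)(C)C)(C)C(C)(C)C`

In the starting complex Au2 carries di-tert-butylmethylphosphine. At the start C3 carries the aryl ring, C1 carries the methyl group, and N5 is a primary amine on the neighbouring ring carbon. A triazole sits on the ring para to N5, joined through carbon, and its nitrogen holds a pyranose sugar with hydroxyl groups and a hydroxymethyl arm. At the end N5, C1, C3 and the pair of ring carbons form a new ring fused to the benzene ring; N5 carries the positive charge, C1 keeps its methyl group, and Au2 sits on C3 with P4 attached. What happens here is the attack of an ortho heteroatom on an aryl alkyne bound to gold. As the drawing has it, C1-N5 forms while Au2-C1 breaks. The source of both energies and geometries is a neural network potential, OrbMol v2. The system is a cation with one charge, computed without a counterion.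

The forecaster saw the structures, the type of step, the method and a remark on the start, but no number. The forecaster reasoned that the metal had to slip toward C3, leaving C1 open to attack by N5. It allowed that the aryl group and the methyl group polarised the triple bond somewhat. Yet N5 had to reach across a tight ring while the alkyne bent, and it let that strain hold the barrier at a moderate level. It also rated the aniline nitrogen a modest nucleophile, its lone pair being partly shared with the ring. For the end, it weighed the new carbon-nitrogen bond and the strong carbon-gold bond against a localised ammonium charge, and it settled on mild exothermicity. With so small a driving force, it placed the saddle point slightly early to central.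

Now the calculation. OrbMol v2 was fitted to ωB97M-V/def2-TZVPD; a small network taught at that level on like steps corrected its electronic energies. The electronic energies hold no zero-point energy. Energies are gas-phase electronic energy, measured from the first minimum, if nothing else is said. The step has to climb a barrier that comes to 15.1 kcal/mol in electronic energy. The barrier is that of a single initial conformer. The guess for the barrier in electronic energy, 14.0 kcal/mol, lay 1.1 kcal/mol too low. The step also carries a free energy barrier of 15.0 kcal/mol at 298 K and one atmosphere (Grimme's treatment of low modes). Thermal terms were taken from the uncorrected potential. The step ends 4.5 kcal/mol below its start in electronic energy. The free energy of the step at 298 K comes to -1.1 kcal/mol. For end minus start in electronic energy the guess was -6.0 kcal/mol, 1.5 kcal/mol too low. The profile gives 19.6 kcal/mol in electronic energy for the reverse step.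

Where does the attacking nitrogen stand? C1-N5 is 2.31 Å at the saddle point and 1.52 Å at the end. On C1-N5 in the transition state the forecaster named 2.03 Å, which is 0.28 Å too short. And what becomes of the metal's hold on the methyl-bearing carbon? Au2-C1 comes to 2.83 Å at the transition state, against 2.29 Å at the start and 3.09 Å at the end. The forecast of 2.70 Å for Au2-C1 in the transition structure turned out 0.13 Å too short. What does the metal do on the aryl-bearing carbon? At the start Au2-C3 is 2.31 Å, at the saddle point 2.11 Å, at the end 2.07 Å. The angle Au2-C3-C1 reads 112° in the transition state, against 74° at the start and 129° at the end. C3-C1 is 1.22 Å at the start, 1.26 Å at the saddle and 1.33 Å at the end. At the start Au2-P4 is 2.31 Å, at the transition state 2.31 Å, at the end 2.32 Å. The angle P4-Au2-C3 passes from 170° at the transition state to 176° at the end. Just this step of the cycle was calculated.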